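Two reactions for these notes: the hydrogen member `C/[N:1]=[CH:5]/[O:3][CH:8]=O>>C[N:1]([CH:5]=[O:3])[CH:8]=O` and the ethyl member `CC[C:8](=O)[O:3]/[CH:5]=[N:1]/C>>CC[C:8](=O)[N:1](C)[CH:5]=[O:3]`. The two reactions shown share their class: either one, taken from left to right as drawn, is a Mumm rearrangement.

The single change: the group on C8 is a hydrogen atom in the hydrogen member and an ethyl group in the ethyl member. Left-hand side, in both members: C8 is a carbonyl carbon attached through O3 to C5, and C5 has a double bond to N1, which carries a methyl group. Right-hand side: N1 bears the methyl group, C5 and C8, each of those two carbons is a carbonyl carbon, and O3 is the carbonyl oxygen of C5. The bond changes are the same for both members. N1-C8 is the new bond, and O3-C8 is lost. As drawn, C5-O3 rises to a double bond and C5-N1 drops to a single bond. The changed group sits directly on C8 on each side, right on an atom whose bonds change.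

A reaction energy is, for both members, the difference between the reactant and the product, each at its lowest located minimum, left-hand side subtracted from right-hand side; the reaction energies compared are electronic ones, for the gas phase; the same structures, those optimised at B3LYP-D3(BJ)/def2-SVP, are used at both levels; a difference of 1.0 kcal/mol or less is too close to call; above that, the lower reaction energy is the more negative or less positive one.

Taken at M06-2X/def2-TZVP, the reaction energy is -20.4 kcal/mol in the hydrogen member's case and -18.9 kcal/mol in the ethyl member's; the difference comes to 1.5 kcal/mol, and the lower value belongs to the hydrogen member.

The reaction energies at ωB97M-V/def2-TZVP are -20.7 kcal/mol (the hydrogen member) and -19.2 kcal/mol (the ethyl member); the difference comes to 1.5 kcal/mol, and the lower value belongs to the hydrogen member.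

On paper, the ethyl member's reaction forwards and the hydrogen member's backwards add up to an exchange, whose energy is the ethyl member's reaction energy less the hydrogen member's.

Putting ωB97M-V/def2-TZVP in place of M06-2X/def2-TZVP shifts the hydrogen member's reaction energy by -0.3 kcal/mol and the ethyl member's by -0.3 kcal/mol: the difference stays at +1.5 kcal/mol, the same to the tenth.

The count for this class covers 141 pairs built from 117 reactions: a pair's difference changes by a median of 0.2 kcal/mol, against 0.3 kcal/mol for a reaction energy alone, both as sizes; in eight pairs out of ten the change is 0.9 kcal/mol or less; for the 108 pairs that can be ranked at M06-2X/def2-TZVP, the ranking at ωB97M-V/def2-TZVP is the same in 105, reversed in none and too close to call in 3; the pairs counted for the class include this pair.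

In the case of one more pair from this class, take the difference as it stands at M06-2X/def2-TZVP and use that value at ωB97M-V/def2-TZVP: eight pairs out of ten stay within 0.9 kcal/mol; the lower member stays the lower in 105 of 108 pairs that can be ranked; single reaction energies are shifted more, but less than twice as much: 0.3 kcal/mol against 0.2 kcal/mol in the median; the 0.9 kcal/mol reflects how the differences scatter, not how accurate either level is.

In this pair the difference is the same to the tenth at both settings, within the rule's 0.9 kcal/mol; at M06-2X/def2-TZVP as at ωB97M-V/def2-TZVP, the lower reaction energy belongs to the hydrogen member.

How often such an estimate holds was counted on some computed cases of the class; for further cases it may hold less often.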